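In `[BH3-:5][NH3+:6].COC[C:9](C1CCC1)=[O:3]>>[BH2:5][NH2:6].COC[C@H:9](C1CCC1)[OH:3]`, B5-H5 breaks and H5-C9 forms, taking H5 from boron to the carbonyl carbon, and H6-N6 breaks and H6-O3 forms, taking H6 from nitrogen to the carbonyl oxygen. The molecule that gives up both hydrogens is ammonia borane, with B5 joined directly to N6. B5 bears three hydrogens, H5 among them, and a negative formal charge. N6 bears three hydrogens, H6 among them, and a positive formal charge. The molecule that takes them up is a ketone, with O3 double-bonded to C9. Two groups sit on C9. One is a methylene that links C9 to an ether oxygen, and that oxygen carries a methyl group on its other side. The other group is a saturated carbon ring, attached through one ring carbon. That ring has four carbons. C9-O3 drops to a single bond. The new alcohol has C9 bearing the former H5, drawn with one defined configuration, and O3 bearing the former H6. In the other product, B5 and N6 each bear two hydrogens, and neither carries a formal charge.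

For this reaction's class there is a card (the numbers of one class's reactions, counted together), made from 41 reactions that we computed ourselves; as drawn, each is a transfer of two hydrogens from an amine borane to a carbonyl group; these reactions all pair ammonia borane with an aldehyde whose formyl group stands on a saturated carbon, or a ketone, or an amine borane with formaldehyde, an aldehyde whose formyl group stands on a saturated carbon, or a ketone; each holds 8 to 11 non-hydrogen atoms in all. Measured from the separated molecules, every barrier here is an electronic energy at ωB97M-V/def2-TZVP//B3LYP-D3(BJ)/def2-SVP in the gas phase. On the card the middle eight tenths of the barriers run from 1.3 kcal/mol to 7.8 kcal/mol, around a median of 3.4 kcal/mol. As an estimate for a member left out, the median of the others has a mean absolute error of 2.3 kcal/mol; for 46% of the members it lies within two kcal/mol. The card's estimate for this reaction, made without it, comes to 3.4 kcal/mol. Computed, this reaction's barrier comes to 5.0 kcal/mol. That lies inside the span of the card's middle eight tenths. The estimate missed by 1.6 kcal/mol, too low; that is smaller than the card's mean error of 2.3 kcal/mol. At the saddle point, H6-O3 measures 1.31 Å to 1.44 Å in eight of ten of the card's reactions, 1.39 Å by the card's estimate and 1.32 Å in the calculation; H5-C9 measures 1.37 Å to 1.42 Å in eight of ten of the card's reactions, 1.40 Å by the card's estimate and 1.41 Å in the calculation; H6-N6 measures 1.11 Å to 1.18 Å in eight of ten of the card's reactions, 1.13 Å by the card's estimate and 1.17 Å in the calculation; B5-H5 measures 1.35 Å to 1.38 Å in eight of ten of the card's reactions, 1.36 Å by the card's estimate and 1.36 Å in the calculation.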